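`COC[C:7](=[CH2:8])[CH2:5][O:4][C:3](C)=[S:6]`

The bond to be made is S6-C8 and the bond to be broken is O4-C5, in the step drawn as `COC[C:7](=[CH2:8])[CH2:5][O:4][C:3](C)=[S:6]>>COC[C:7]([CH2:8][S:6][C:3](C)=[O:4])=[CH2:5]`. The step drawn here, read from left to right, is a [3,3] rearrangement of an O-allylic thiono compound to the S-allylic thiolo compound, drawn as one step. On the left stands the thiono compound `[CH2:8]=[C:7](COC)[CH2:5][O:4][C:3](C)=[S:6]`. In it C3 carries a methyl group, a double bond to S6 and a single bond to O4; O4 is joined to the methylene carbon C5, and C5 to C7. C7 bears a methoxymethyl group and a double bond to the terminal methylene carbon C8. On the right stands the thiolo compound `[CH2:5]=[C:7](COC)[CH2:8][S:6][C:3](C)=[O:4]`. In it C3 carries the methyl group, a double bond to O4 and a single bond to S6; S6 is joined to the methylene carbon C8, and C8 to C7, and C7 bears the methoxymethyl group and a double bond to the terminal methylene carbon C5. C3-O4 rises to a double bond and S6-C3 drops to a single bond. C5-C7 rises to a double bond and C7-C8 drops to a single bond. The three carbons C5, C7 and C8 make up the allylic unit. Neither C5 nor C8 carries a substituent beyond its two hydrogens. Both levels are run on one set of geometries, from B3LYP-D3(BJ)/def2-SVP; a reaction energy is the difference between the reactant and the product, each at its lowest located minimum; electronic energies in the gas phase are used throughout. From B3LYP-D3(BJ)/def2-SVP to B3LYP-D3(BJ)/def2-TZVP this step's reaction energy goes from -11.0 kcal/mol to -14.6 kcal/mol, a shift of -3.6 kcal/mol. Within the class, over 367 counted steps, the shift has a median of -2.3 kcal/mol, eight of ten from -2.7 kcal/mol to -1.8 kcal/mol; this step, one of those counted, lies under that span. With a further step of this class in hand, the class's rule gives that step's reaction energy at B3LYP-D3(BJ)/def2-TZVP as the one at B3LYP-D3(BJ)/def2-SVP less 2.3 kcal/mol, give or take 0.5 kcal/mol, that span's farthest reach from its median; such a margin covers the move from one level to the other and says nothing of the error left at the second. For this step the rule yields -11.0 kcal/mol less 2.3 kcal/mol, that is -13.3 kcal/mol, against -14.6 kcal/mol at B3LYP-D3(BJ)/def2-TZVP, a gap of 1.3 kcal/mol, outside the margin; taken over unchanged, the value at B3LYP-D3(BJ)/def2-SVP would lie 3.6 kcal/mol from the one at B3LYP-D3(BJ)/def2-TZVP.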